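In `CO/[C:3](=[N:2]\C)[N-:4][N+:1]#[C:9]c1cccc(C#N)c1>>CO[c:3]1[n:2](C)[c:9](-c2cccc(C#N)c2)[n:1][n:4]1`, a methoxy group sits on C3, a methyl group on N2, and a phenyl ring with a meta cyano group on C9. As drawn, from left to right, this step is a ring closure of an N-imidoyl nitrile imine to a 4H-1,2,4-triazole. The molecule on the left is an open chain, and its atoms in order are N2, C3, N4, N1 and C9. N2 is joined to C3 by a double bond, C3 to N4 by a single bond, N4 to N1 by a single bond, and N1 to C9 by a triple bond. N1 carries a formal plus charge and N4 a formal minus charge, and the molecule as a whole is neutral. The two ends of the chain are N2 and C9, and these are the atoms that meet. The molecule on the right is a five-membered ring with three nitrogens and two carbons, and it carries no formal charges. In that ring, N1 and N4 are bonded to each other, C3 lies between N4 and N2, and C9 lies between N2 and N1. C9-N2 forms, and it is the one new bond of the step. No bond breaks. Written with alternating bonds, the ring shows three further changes. C3-N2 drops to a single bond. N4-C3 rises to a double bond. C9-N1 drops from a triple to a double bond. C9 has two neighbours on the left, N1 and the phenyl ring; on the right it has a third, N2. N2 has three single bonds on the right, to C3, to C9 and to its methyl group. Each reaction energy is taken between the reactant and the product, each at its lowest located minimum; one set of geometries, optimised at B3LYP-D3(BJ)/def2-SVP, serves both levels; the comparison is of electronic energies in the gas phase. The reaction energy of this step is -56.3 kcal/mol at M06-2X/def2-TZVP, -60.2 kcal/mol at ωB97M-V/def2-TZVP: a shift of -3.9 kcal/mol. Among the 65 steps counted for this class, the shift has its median at -3.8 kcal/mol; -4.2 kcal/mol to -3.1 kcal/mol holds eight of ten; among those counted, this step lies inside that span. On a further step of the class, take 3.8 kcal/mol off its reaction energy at M06-2X/def2-TZVP to estimate the one at ωB97M-V/def2-TZVP, usually to within 0.7 kcal/mol, that span's farthest reach from its median; that margin is on the change of level alone. For this step the rule yields -56.3 kcal/mol less 3.8 kcal/mol, that is -60.1 kcal/mol; the calculation at ωB97M-V/def2-TZVP has -60.2 kcal/mol; the difference, 0.1 kcal/mol, is inside the margin; if the 3.8 kcal/mol is left out, the gap comes to 3.9 kcal/mol.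

How often such an estimate holds was counted on some computed cases of the class; for further cases it may hold less often.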